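As drawn, the reactant `COC[c:5]1[cH:1]cc[c:6]([O:10][CH2:3][CH:4]=[CH2:2])[cH:8]1` is a benzene ring that carries an allyloxy group on C6 and a methoxymethyl group on C5. Between these two ring carbons stands C8, which bears only a hydrogen. The ether oxygen O10 is bonded to the allylic methylene C3, C3 to C4, and C4 to the terminal methylene C2. In the product `COC[C:5]1=[CH:1]C=C[C:6](=[O:10])[C@H:8]1[CH2:2][CH:4]=[CH2:3]` the allyl group has moved to carbon. C8-C2 forms and O10-C3 breaks. C6-O10 rises to a double bond, and C3-C4 rises to a double bond, while C4-C2 drops to a single bond. The atoms O10, C3, C4, C2, C8 and C6 make up the six-membered ring of the transition state, which has the boat shape; C5 and C1 lie outside that ring. C8 ends as a saturated carbon next to a carbonyl group, so the ring no longer has its benzene pattern of bonds.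

What would one expect from these structures alone? The forecaster reasoned that no strong donor or acceptor sits on the framework, so that the step should stay a single event. It thought that the methoxymethyl group next to C8 would alter the barrier only slightly. The forecaster argued that the oxygen could take up developing negative charge while the ring carbon would still cling to its benzene character, so that the carbon-oxygen bond should loosen before the carbon-carbon bond closes. It reasoned that the boat shape would make the new bond longer and later, and that this would point the same way. The forecaster judged that the transition state should be central. The forecaster expected the barrier to stand above that of a chair and above that of a simple aliphatic case, since the boat was thought to be the poorer arrangement and the ring would have to give up part of its benzene character.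

Two conventions come before the path. On the energies, what follows is electronic energy at B3LYP-D3(BJ)/def2-SVP in the gas phase wherever nothing else is named, with each barrier counted from the minimum at the reactant end of the path. On the bonds, by bond order is meant the Wiberg bond order in the IAO basis.

The place to look along the path is the pair of bonds at the two ends of the allyl unit, O10-C3 and C8-C2. Near the top of the climb the calculation finds this: 51% into the stretch of the path in which the bonds change, the electronic energy at B3LYP-D3(BJ)/def2-SVP in the gas phase stands at 36.8 kcal/mol above the minimum at the reactant end of the path; C8-C2 is 2.30 Å long (bond order 0.30), O10-C3 is 2.13 Å long (0.31). The summit itself has a barrier in electronic energy above the minimum at the reactant end of the path at B3LYP-D3(BJ)/def2-SVP in the gas phase that comes to 37.0 kcal/mol; a single-point energy on the same geometry yields a barrier in electronic energy above the minimum at the reactant end of the path at ωB97M-V/def2-TZVP//B3LYP-D3(BJ)/def2-SVP in the gas phase that comes to 43.9 kcal/mol. On the height, the blind forecast of 39.0 kcal/mol for the barrier in electronic energy above the minimum at the reactant end of the path at B3LYP-D3(BJ)/def2-SVP in the gas phase lies 2.0 kcal/mol over the calculated value and counts as a hit.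

Where on the path does the summit lie? The transition state comes at 54% of the stretch of the path in which the bonds change. The blind forecast that the transition state would be central holds: judged by how far the bond changes have come, the transition state is central.

Beyond the summit the same two distances are again what to watch, now on the product side. There, 76% into the stretch of the path in which the bonds change, the electronic energy at B3LYP-D3(BJ)/def2-SVP in the gas phase stands at 32.9 kcal/mol above the minimum at the reactant end of the path; C8-C2 is 1.99 Å long (bond order 0.63), O10-C3 is 2.38 Å long (0.10).

Do the two bonds change jointly or in sequence? For the ether bond, O10-C3 reaches half of its change at 38% of the stretch of the path in which the bonds change; for the new bond, C8-C2 reaches half of its change at 64% of that stretch. As to the sequence, the blind forecast that O10-C3 would change before C8-C2 along the path holds: along the path O10-C3 changes before C8-C2. Concerning the course of the path as a whole, the forecast that the path would run in one stage holds: along the path the bonds change in one stage.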